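A: Start with what is drawn in `CCO/[CH:5]=[CH:6]/[O:3][CH2:2]/[CH:8]=[CH:4]/C`. O3 links the methylene C2 to the vinyl carbon C6. C5 carries an ethoxy group, C4 carries a methyl group, and C8 sits between C2 and C4.
B: Which bonds have to change to reach `CCO[C@@H:5]([C@@H:4](C)[CH:8]=[CH2:2])[CH:6]=[O:3]`?
A: C5-C4 forms and O3-C2 breaks. C6-O3 rises to a double bond, and so does C2-C8. C5-C6 drops to a single bond, C8-C4 likewise. The reacting atoms form a ring of six at the transition state, and its shape on this path is the boat.
B: What would one say about the energies from the structures alone?
A: The forecaster reasoned that trading an alkene double bond for a carbonyl double bond should pay well. It expected the step to run clearly toward the product.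
B: And the height of the saddle point?
A: The forecaster thought the ethoxy group on C5 should help the rearrangement, and it thought the methyl group on C4 would cost only slightly. It reasoned that a boat should suffer from eclipsing and from a contact between the termini. The forecaster expected the boat to lie above a typical chair value.
B: Then fix the convention.
A: Throughout, energies are given in electronic energy at ωB97M-V/def2-TZVP//B3LYP-D3(BJ)/def2-SVP in the gas phase, unless something else is named, and a barrier is counted from the reactant at its lowest located minimum. For this saddle point the calculation finds a 33.0 kcal/mol barrier in electronic energy above the reactant at its lowest located minimum at ωB97M-V/def2-TZVP//B3LYP-D3(BJ)/def2-SVP in the gas phase.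
B: On the height: the blind forecast of 30.0 kcal/mol for the barrier in electronic energy above the reactant at its lowest located minimum at ωB97M-V/def2-TZVP//B3LYP-D3(BJ)/def2-SVP in the gas phase was 3.0 kcal/mol too low.
A: The product side comes out with a reaction energy of -17.1 kcal/mol in electronic energy between the separate, relaxed molecules of the two sides at ωB97M-V/def2-TZVP//B3LYP-D3(BJ)/def2-SVP in the gas phase.
B: The blind forecast of -19.0 kcal/mol for the reaction energy in electronic energy between the separate, relaxed molecules of the two sides at ωB97M-V/def2-TZVP//B3LYP-D3(BJ)/def2-SVP in the gas phase was 1.9 kcal/mol too low, which counts as a hit. Now the same saddle point in the other kinds of energy. What does zero-point energy do?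
A: In the vibrational step, going from electronic energy to electronic energy with zero-point energy at B3LYP-D3(BJ)/def2-SVP in the gas phase lowers the barrier, counted from the reactant at its lowest located minimum, by 1.6 kcal/mol. That leaves a 31.4 kcal/mol barrier in electronic energy with zero-point energy above the reactant at its lowest located minimum at ωB97M-V/def2-TZVP//B3LYP-D3(BJ)/def2-SVP in the gas phase.
B: Thermal terms next.
A: Here going from electronic energy to enthalpy at B3LYP-D3(BJ)/def2-SVP in the gas phase lowers the barrier, counted from the reactant at its lowest located minimum, by 2.1 kcal/mol, and the result is a 30.9 kcal/mol barrier in enthalpy above the reactant at its lowest located minimum at ωB97M-V/def2-TZVP//B3LYP-D3(BJ)/def2-SVP in the gas phase.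
B: With the entropy term included?
A: The harmonic treatment yields a 32.8 kcal/mol barrier in free energy (harmonic, 1 atm) above the reactant at its lowest located minimum at ωB97M-V/def2-TZVP//B3LYP-D3(BJ)/def2-SVP in the gas phase.
B: Soft vibrations are the weak spot of a harmonic entropy. What is the remedy after Grimme?
A: Each vibration's entropy is placed between that of a harmonic oscillator and that of a free rotor, closer to the rotor the softer the vibration, while zero-point energy and enthalpy stay harmonic.
B: What does it do to this number?
A: With that treatment, going from electronic energy to free energy (low modes after Grimme, 1 atm) at B3LYP-D3(BJ)/def2-SVP in the gas phase moves the barrier, counted from the reactant at its lowest located minimum, by 0.8 kcal/mol, which counts as about the same.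
B: And the standard state?
A: One molecule stands on each side of the step, and the final figure is a 32.3 kcal/mol barrier in free energy (low modes after Grimme, 1 M) above the reactant at its lowest located minimum at ωB97M-V/def2-TZVP//B3LYP-D3(BJ)/def2-SVP in the gas phase.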